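`COc1ccccc1[C:9]1=[C:3](C)[CH2:8]C[CH2:1]1>>COc1ccccc1[C:9]1=[CH:1]C[CH:8]=[C:3]1C.[H][H]`

`CC(=O)O[C:9]1=[C:3](C)[CH2:8]C[CH2:1]1>>CC(=O)O[C:9]1=[CH:1]C[CH:8]=[C:3]1C.[H][H]`

As drawn, from left to right, either reaction is a loss of dihydrogen from a five-membered ring (a 1,4-elimination across the ring).

One change separates the two drawings: the group on C9. In the 2-methoxyphenyl member that group is a benzene ring joined to C9 through a ring carbon, with a methoxy group on the neighbouring ring carbon; in the acetoxy member it is an acetate ester joined to C9 through its single-bonded oxygen. Everything else is shared. Each reactant is a cyclopentene: the ring runs C9, C3, C8, an unlabelled methylene, C1 and back to C9, with the double bond at C3-C9 and a methyl group on C3. Two bonds break, H8-C8 and C1-H1, and one forms, H8-H1. The two hydrogens leave from the ring carbons flanking the methylene. Inside the ring, C3-C9 drops to a single bond, while C8-C3 and C9-C1 each rise to a double bond. Note for later: the varied group sits on C9, an atom whose ring bonds change, directly next to C1, which gives up H1; C8 sits two bonds from C9, through C3. The products are dihydrogen and a cyclopentadiene that keeps the methylene, the methyl group on C3 and the varied group on C9.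

No lower barrier is named where the two lie within 1.0 kcal/mol; each structure is the one optimised in the gas phase, with the solvent model added by a single-point calculation; the barriers are given in electronic energy, all of them at B3LYP-D3(BJ)/def2-SVP; both members' barriers are counted from the reactant at its lowest located minimum.

In the gas phase one finds a barrier of 61.4 kcal/mol for the 2-methoxyphenyl member and of 62.2 kcal/mol for the acetoxy member; at 0.8 kcal/mol apart the two are too close to call.

In a conductor-like polarizable continuum model of acetonitrile, the 2-methoxyphenyl member has a barrier of 60.6 kcal/mol and the acetoxy member one of 62.2 kcal/mol, a gap of 1.6 kcal/mol with the 2-methoxyphenyl member as the lower.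

Set against the gas phase, the conductor-like model of acetonitrile moves the 2-methoxyphenyl member's barrier by -0.8 kcal/mol and the acetoxy member's by 0.0 kcal/mol; the gap, the acetoxy member's barrier less the 2-methoxyphenyl member's, goes from +0.8 kcal/mol to +1.6 kcal/mol: a move of 0.8 kcal/mol.

With 250 pairs of 218 reactions of this class counted, barriers move by 0.5 kcal/mol in the median, gaps by 0.1 kcal/mol, each taken without its sign; in eight of ten pairs the gap moves by 0.3 kcal/mol at most; 75 of the pairs have a gap that is called in the gas phase: in the conductor-like model of acetonitrile the order is kept in 67 of these, turned round in none and too close to call in 8; the class's count takes in this pair too.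

With a further pair of the class in view, what the gap is in the gas phase serves as the estimate in the conductor-like model of acetonitrile, and eight of ten stay within 0.3 kcal/mol of that; against a gap's 0.1 kcal/mol, a barrier's own median move is 0.5 kcal/mol: twice as much or more; these numbers are on the change of medium alone, not on how true the continuum model is.

For this pair the gap's move is 0.8 kcal/mol: beyond the 0.3 kcal/mol that covers eight cases of ten; the order of the two is too close to call in the gas phase and called in the conductor-like model of acetonitrile, with the 2-methoxyphenyl member the lower.

How often such an estimate holds was counted on some computed cases of the class; for further cases it may hold less often.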